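`C[Si](C)(C)C[C:1]1=[CH:5][CH2:7][N:8]=[N:3][C@H:6]1C>>C[Si](C)(C)C/[C:1](=[CH:6]/C)[CH:5]=[CH2:7].[N:3]#[N:8]`

`C[C@H:6]1[N:3]=[N:8][CH2:7][CH:5]=[C:1]1F>>C/[CH:6]=[C:1](/F)[CH:5]=[CH2:7].[N:3]#[N:8]`

The two reactions shown share their class: either one, taken from left to right as drawn, is a retro-Diels-Alder loss of dinitrogen from a 3,6-dihydropyridazine to a diene.

The (trimethylsilyl)methyl member and the fluoro member share one ring and one set of bond changes. On the left-hand side of each stands a single six-membered ring of C1, C5, C7, N8, N3 and C6, with C1-C5 and N8-N3 drawn as its two double bonds. On the right-hand side of each stand two molecules: an open-chain diene with the carbon sequence C6, C1, C5, C7, and dinitrogen, made of N3 and N8. C6-N3 and C7-N8 break. C6-C1 rises to a double bond, and C5-C7 rises to a double bond. C1-C5 drops to a single bond. N8-N3, a double bond on the left-hand side, is a triple bond on the right-hand side. The one group changed is the substituent on C1. In the (trimethylsilyl)methyl member it is a (trimethylsilyl)methyl group, attached through its methylene carbon; in the fluoro member it is a fluorine atom, bonded directly to C1. On the left-hand side, C1 is a ring carbon next to C6, which holds the breaking C6-N3 bond. On the right-hand side, the group sits on C1, an inner carbon of the diene between C6 and C5.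

The same structures, those optimised at B3LYP-D3(BJ)/def2-SVP, are used at both levels; right-hand side less left-hand side, taken between the separate, relaxed molecules of the two sides: that is either member's reaction energy; only the level changes; the reaction energies stay electronic and in the gas phase; lower means more negative or less positive, and a lower member is named only where the two differ by more than 1.0 kcal/mol.

Taken at B3LYP/def2-SVP, the reaction energy is -34.0 kcal/mol in the (trimethylsilyl)methyl member's case and -38.3 kcal/mol in the fluoro member's; the two differ by 4.3 kcal/mol, with the fluoro member the lower.

At B3LYP-D3(BJ)/def2-SVP, -29.3 kcal/mol is computed as the reaction energy of the (trimethylsilyl)methyl member, -33.8 kcal/mol as that of the fluoro member: a difference of 4.5 kcal/mol, and the fluoro member lies lower.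

Subtracting the (trimethylsilyl)methyl member's reaction energy from the fluoro member's gives the energy of a formal exchange: the fluoro member's reaction forwards, the (trimethylsilyl)methyl member's backwards.

On going from B3LYP/def2-SVP to B3LYP-D3(BJ)/def2-SVP the reaction energy of the (trimethylsilyl)methyl member shifts by +4.7 kcal/mol, the one of the fluoro member by +4.5 kcal/mol; the difference reads -4.3 kcal/mol at B3LYP/def2-SVP and -4.5 kcal/mol at B3LYP-D3(BJ)/def2-SVP and so changes by 0.2 kcal/mol.

The count for this class covers 315 pairs built from 253 reactions: this change of level shifts a reaction energy by 4.3 kcal/mol and the difference within a pair by 0.4 kcal/mol, median sizes; in eight pairs out of ten the difference changes by at most 0.9 kcal/mol; a lower member is named at B3LYP/def2-SVP in 237 pairs; at B3LYP-D3(BJ)/def2-SVP that member stays lower in 217, gives way in none, and the call is too close in 20; this pair is part of that count.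

For a pair of the class that was not counted, carry the difference at B3LYP/def2-SVP over unchanged; eight times out of ten the difference at B3LYP-D3(BJ)/def2-SVP lies within 0.9 kcal/mol of that; the lower member stays the lower in 217 of 237 pairs that can be ranked; one reaction energy alone shifts by 4.3 kcal/mol in the median, at least double the 0.4 kcal/mol of a difference; the accuracy of either level is not what these counts test.

The rule, applied to this pair, misses by 0.2 kcal/mol, within the 0.9 kcal/mol allowed; at B3LYP/def2-SVP as at B3LYP-D3(BJ)/def2-SVP, the lower reaction energy belongs to the fluoro member.

How often such an estimate holds was counted on some computed cases of the class; for further cases it may hold less often.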